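I start with what is drawn. `C/[CH:2]=[CH:6]/[CH:4]=[CH2:7]` is a diene running C2, C6, C4, C7. C7 is a bare methylene end. C2 carries the group that varies: methyl here, trifluoromethyl in `FC(F)(F)/[CH:2]=[CH:6]/[CH:4]=[CH2:7]`. The other molecule, `N#C/[CH:9]=[CH:8]/Cl`, has chlorine on C8 and the cyano group on C9. Two bonds form: C7-C8 and C2-C9. The reacting atoms make a ring of six at the transition state, exo in both members. The change therefore sits directly on an atom that gains a bond. I fix that and move on.

Now the forecast. The forecaster reasoned that a partner with a cyano group would react best with an electron-rich diene. The forecaster thought that a methyl group would feed electron density into the diene and raise its filled orbital toward the partner's empty one. It thought that a trifluoromethyl group would do the opposite. The forecaster expected the size of that group on C2 to add a smaller cost of its own. The forecaster concluded that the methyl member would have the lower barrier. It also guessed a figure for the gap between the two barriers.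

What follows is electronic energy at ωB97M-V/def2-TZVP on geometries from B3LYP-D3(BJ)/def2-SVP in the gas phase wherever nothing else is named, with each barrier counted from the separated molecules. The blind forecast that the methyl member would have the lower barrier holds: the barrier in electronic energy above the separated molecules at ωB97M-V/def2-TZVP//B3LYP-D3(BJ)/def2-SVP in the gas phase for the methyl member, 18.7 kcal/mol, is lower than that for the trifluoromethyl member, 21.3 kcal/mol. On the size of the gap, the blind forecast of 4.0 kcal/mol for the gap by which the methyl member would lie below the other, both barriers taken in electronic energy above the separated molecules at ωB97M-V/def2-TZVP//B3LYP-D3(BJ)/def2-SVP in the gas phase, came out 1.4 kcal/mol too large, which counts as a hit. In the calculation, passing from methyl to trifluoromethyl on C2, the barrier in electronic energy above the separated molecules at ωB97M-V/def2-TZVP//B3LYP-D3(BJ)/def2-SVP in the gas phase of the trifluoromethyl member lies 2.6 kcal/mol above that of the methyl member.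

I look at the transition states now. I go to the carbon that carries the change. The bond there is C2-C9. C2-C9 at the transition state of the methyl member, 2.45 Å, is longer than that bond at the transition state of the trifluoromethyl member, 2.38 Å. Within each member I set the two forming bonds side by side. C7-C8 at the transition state of the methyl member, 2.10 Å, is shorter than C2-C9, 2.45 Å, and C7-C8 at the transition state of the trifluoromethyl member, 2.12 Å, is shorter than C2-C9, 2.38 Å.

I need bond orders for the next question. By bond order is meant the Wiberg bond order in the IAO basis, at B3LYP-D3(BJ)/def2-SVP. How far have the two forming bonds come? The two members are about the same in the C7-C8 distance and the mean share of their change in bond order that the two forming bonds have made, all at the transition state. How evenly do they change? The synchronicity at the transition state of the trifluoromethyl member, 0.84, is larger than that at the transition state of the methyl member, 0.78. Where on the path do the transition states sit? The transition state is early in both members. Where does the step end? The reaction energy in electronic energy between the separate, relaxed molecules of the two sides at ωB97M-V/def2-TZVP//B3LYP-D3(BJ)/def2-SVP in the gas phase for the methyl member, -48.0 kcal/mol, is lower than that for the trifluoromethyl member, -46.6 kcal/mol.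

Does the C2-C9 distance at the transition state go along with the barrier here?

In this pair the lower barrier in electronic energy above the separated molecules at ωB97M-V/def2-TZVP//B3LYP-D3(BJ)/def2-SVP in the gas phase goes with the longer C2-C9 distance at the transition state.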